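We begin with what the forecaster could see: the structures as drawn, the bonds that change and the question asked, with no number of the calculation in sight. Let us put the step on the board: `C/C(=N\NC(=S)N(c1c(Cl)cc(cc1)Cl)[C:3]([O:5][C:8]([CH3:2])(C)C)=[O:4])c1[nH]c2ccc(Cl)cc2n1>>c1(c(ccc(Cl)c1)N(C(N/N=C(/c1nc2cc(ccc2[nH]1)Cl)C)=S)[C:3]([OH:4])=[O:5])Cl.C[C:8](C)=[CH2:2]`. In kind, the step is a loss of isobutene from a tert-butyl carbamate.

Let us stay with the drawing for a moment. On the left, C3 carries O4 as a carbonyl oxygen and O5 as an ester oxygen. O5 is bonded to C8 of the tert-butyl group, C2 is one of the methyl carbons on C8, and H2 is a hydrogen on C2. The nitrogen on C3 also bears the dichlorophenyl ring and the thiocarbonyl carbon. Between the two sides, O4-H2 forms, while O5-C8 and C2-H2 break. C3-O4 drops to a single bond, C3-O5 turns into a double bond, and C8-C2 turns into a double bond in isobutene.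

The forecaster reasoned that tertiary C8 could carry much positive charge. The forecaster pictured a tight ion pair with the proton moving between C2 and O4. The forecaster reasoned that charge on the carbamate oxygens would make them quite basic. The hydrogen should sit close to the centre, and the forecaster concluded that both partial bonds to H2 would have about the same length.

The forecaster argued that the dichlorophenyl ring and the thiocarbonyl group would pull the nitrogen lone pair away from C3. That should make the departing carboxylate-like fragment a better leaving group and lower the barrier. It should also make O4 a weaker base, which would offset part of that gain. The forecaster expected some lowering on balance against a simple tert-butyl carbamate. The forecaster judged that few rotors would freeze in the cyclic transition state, so the free energy barrier should lie close to the enthalpy barrier.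

Now we turn to the calculation. Behind the structures and energies stands OrbMol v2, a neural network potential. The potential stands in for ωB97M-V in def2-TZVPD. A small network trained on related steps at the potential's target DFT level corrected the electronic energies. For everything that comes next, barriers count from the path's first minimum, as gas-phase free energy (1 atm, 298 K, low modes after Grimme).

How high is the climb for this step? The calculation shows a 34.1 kcal/mol barrier. The blind guess of 35.5 kcal/mol for the barrier lay 1.4 kcal/mol too high. Across the whole step we have a 7.8 kcal/mol reaction energy, between the minima at either end, where the products lie together as one complex. A single starting conformer lies behind the barrier.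

Now we look at the bonds at the saddle point. GFN2-xTB supplied the Wiberg bond orders. Around C3 and in the alkene fragment, the transition state shows a C3-O4 bond order of 1.42 at the transition state, a C3-O5 bond order of 1.50 and a C8-C2 bond order of 1.36. For the three bonds that form or break, we read an O4-H2 bond order of 0.24, an O5-C8 bond order of 0.14 and a C2-H2 bond order of 0.57.

The lengths come next. In the reactant we have O5-C8 of length 1.47 Å at the reactant end of the path, and the transition state has an O5-C8 length of 2.31 Å in the transition structure. Turning to H2, the reactant has C2-H2 at 1.09 Å at the path's start, and the transition state has a C2-H2 separation of 1.23 Å at the transition state. The guess of 1.33 Å for C2-H2 came out 0.10 Å too long. Across at O4, the product has O4-H2 of length 0.98 Å at the end of the path, and the transition state has O4-H2 measuring 1.46 Å in the transition structure. The guess of 1.28 Å for O4-H2 turned out 0.18 Å too short. The correction enters the electronic energy only, and the thermal terms are the potential's own.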